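For the reaction `CC[CH:1]=[C:3]=O.CC[C:7](C)=[C:9]=O>>CC[C@H:1]1[C:3](=O)[C@:7](C)(CC)[C:9]1=O`, how high is the barrier, and how much does that number differ from one level of theory to another?

Two bonds have to be made: C1-C9 forms and C3-C7 forms. Two others stay in place with a changed order: C1-C3 drops to a single bond, and C7-C9 drops to a single bond. Read the two molecules on the left and you can place every group. C1 carries an ethyl group and a hydrogen, C7 carries an ethyl group and a methyl group, and C3 and C9 each keep their oxygen. Walk round the product from C1 and you pass C3, C7 and C9 before you arrive back at C1, so a four-membered ring has closed. As drawn, from left to right, this step is a [2+2] cycloaddition of two ketenes to a cyclobutane-1,3-dione.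

Now to your question. The saddle point and the minima on both sides were optimised at B3LYP-D3(BJ)/def2-SVP. Every other level here is a single point on those geometries. So there are two things to ask. How high does the saddle point stand above the two separate molecules? And what number does each of the other levels give for the same structures?

Energies are given in electronic energy at B3LYP-D3(BJ)/def2-SVP in the gas phase, unless something else is named, and a barrier is counted from the separated molecules. At the level of the geometries themselves, the calculation arrives at a 17.1 kcal/mol barrier in electronic energy above the separated molecules at B3LYP-D3(BJ)/def2-SVP in the gas phase. Keep the name of the method and take another basis set, and the step has a 16.3 kcal/mol barrier in electronic energy above the separated molecules at B3LYP-D3(BJ)/6-31G(d)//B3LYP-D3(BJ)/def2-SVP in the gas phase. The remaining level has another name in both parts, and with it the step has a 22.1 kcal/mol barrier in electronic energy above the separated molecules at ωB97X-D/def2-TZVP//B3LYP-D3(BJ)/def2-SVP in the gas phase.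

Next, the far end of the step, where the product stands against the two starting molecules. The geometries' own level yields a reaction energy in electronic energy between the separate, relaxed molecules of the two sides at B3LYP-D3(BJ)/def2-SVP in the gas phase that comes to -32.5 kcal/mol. The single point with the other basis set yields a reaction energy in electronic energy between the separate, relaxed molecules of the two sides at B3LYP-D3(BJ)/6-31G(d)//B3LYP-D3(BJ)/def2-SVP in the gas phase that comes to -33.3 kcal/mol. The remaining level yields a reaction energy in electronic energy between the separate, relaxed molecules of the two sides at ωB97X-D/def2-TZVP//B3LYP-D3(BJ)/def2-SVP in the gas phase that comes to -31.9 kcal/mol.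

Now return to the barrier and set each value beside the one from the geometries' own level, in the same order as before. For the basis set, going from B3LYP-D3(BJ)/def2-SVP to B3LYP-D3(BJ)/6-31G(d)//B3LYP-D3(BJ)/def2-SVP, in electronic energy in the gas phase, moves the barrier, counted from the separated molecules, by 0.7 kcal/mol, which counts as about the same. For the remaining level, going from B3LYP-D3(BJ)/def2-SVP to ωB97X-D/def2-TZVP//B3LYP-D3(BJ)/def2-SVP, in electronic energy in the gas phase, raises the barrier, counted from the separated molecules, by 5.0 kcal/mol.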